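Start with the ring of four reacting atoms at the saddle point, and read it off the drawing: `O/[CH:8]=[N:1]\C[CH2:7][OH:5]>>O[CH:8]([N:1]1C[CH2:7]1)[OH:5]`. This step is classed by the bonds that change in it: a carbon-nitrogen bond forms, a carbon-oxygen bond forms, a carbon-oxygen bond breaks and a carbon-nitrogen double bond becomes a single bond; the other members are steps that start from one molecule, taken from a public data set and computed anew, that share this pattern. Of a structure only the changing bonds, and which of them have an atom in common, decide on membership; 9 non-hydrogen atoms is the largest member's size.

Which atoms make up that ring? They are N1, C8, O5 and C7, and you find all four in one open-chain molecule. What does that molecule look like? At one end stands C8, which carries a hydrogen and a hydroxyl group and is joined to N1 by a double bond. From N1 a two-carbon chain runs on: an unlabelled methylene carbon, then C7, a second methylene carbon. C7 carries O5, the oxygen of the hydroxyl group that ends the chain.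

What happens to that hydroxyl group? It changes carbons: C7-O5 breaks and C8-O5 forms. And what does C7 bond to in its place? It bonds to N1: C7-N1 forms, and in the same step C8-N1 drops to a single bond. The product is new in two ways: N1, C7 and the unlabelled methylene carbon now form a three-membered ring, and C8, bonded to the ring nitrogen N1, now bears two hydroxyl groups, one of them with O5.

In this class one molecule passes through the saddle point; level, geometries and harmonic frequencies: B3LYP-D3(BJ)/def2-SVP, gas phase; both barriers count from the minimum at the reactant end of the path. At absolute zero the vibrations still hold energy, the zero-point energy; its change up to the saddle point corrects the electronic barrier. This step's barrier: 85.1 kcal/mol in electronic energy, 82.6 kcal/mol with zero-point energy; the correction is -2.5 kcal/mol. -2.2 kcal/mol is the median correction over 64 of the class's steps, and -3.2 kcal/mol to -1.3 kcal/mol holds four in five of them; the step told here lies inside that range. On a further step of the class take 2.2 kcal/mol off the electronic barrier and keep a margin of 1.0 kcal/mol: that held in at least four of five counted steps. What the median correction gives here, 82.9 kcal/mol, misses the computed 82.6 kcal/mol by 0.3 kcal/mol: inside the margin.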